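Read from the structures, the step is `COC(=O)Oc1cccc([C:1]#[N+:4][S-:3])c1.C[CH:7]=[CH2:2]>>COC(=O)Oc1cccc([C:1]2=[N:4][S:3][C@@H:7](C)[CH2:2]2)c1`. As drawn, from left to right, this step is a 1,3-dipolar cycloaddition of a nitrile sulfide to an alkene.

In the nitrile sulfide `COC(=O)Oc1cccc([C:1]#[N+:4][S-:3])c1`, C1 is bonded to a benzene ring and, through a triple bond, to N4, and S3 stands at the end of the chain on N4. As drawn, N4 carries a formal positive charge and S3 a formal negative charge. The benzene ring bears a second substituent, a methyl carbonate group joined to the ring through oxygen, meta to C1. Both ring positions next to C1 carry hydrogen. The alkene `[CH2:2]=[CH:7]C` is propene. Its C7 bears one hydrogen and a methyl group, and its C2 is a methylene end with two hydrogens.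

Two bonds form between the molecules. C1-C2 joins the nitrile carbon to the methylene end of propene, and S3-C7 joins the terminal sulfur to the carbon that bears the methyl group. The double bond C2-C7 drops to a single bond. C1-N4, a triple bond in the reactant, is drawn as a double bond in the product. The formal charges of N4 and S3 are absent from the drawn product.

The product `COC(=O)Oc1cccc([C:1]2=[N:4][S:3][C@@H:7](C)[CH2:2]2)c1` is neutral and contains a new five-membered ring of three carbons, one nitrogen and one sulfur. In that ring, C1 keeps the substituted benzene ring, C2 remains a methylene group, and C7 keeps its methyl group and one hydrogen as a stereocentre, drawn in one configuration.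

Counted from the separated molecules; in this class two molecules meet at the saddle point; all at B3LYP-D3(BJ)/def2-SVP in the gas phase, the geometries and harmonic frequencies too. The energy that vibrations keep at absolute zero, the zero-point energy, differs between starting point and saddle point: that difference is added. This reaction's barrier: 4.3 kcal/mol in electronic energy, 5.3 kcal/mol with zero-point energy; the correction is +1.0 kcal/mol. Four in five of 491 counted reactions of the class show a correction from +0.7 kcal/mol to +1.3 kcal/mol, median +1.0 kcal/mol. For a further reaction of the class: its electronic barrier plus 1.0 kcal/mol, margin 0.3 kcal/mol: enough in at least four of five counted reactions. Here: 5.3 kcal/mol by the sum, 5.3 kcal/mol by the calculation: 0.0 kcal/mol apart, inside the margin.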